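The groups on the reacting atoms can be read from `COC(=O)[N-:2][N+:7](C)=[CH2:4].COC(=O)C[C:3]#[CH:9]>>COC(=O)C[C:3]1=[CH:9][CH2:4][N:7](C)[N:2]1C(=O)OC`. On the left, N2 bears the formal negative charge and carries a methoxycarbonyl group. N7 bears the formal positive charge, carries a methyl group and is doubly bonded to the methylene carbon C4. In the partner, C9 is the terminal carbon of the triple bond and holds a hydrogen, while C3 holds a methylene group that leads on to an ester group.

What must change? The new bonds are N2-C3 and C4-C9. C4-N7 drops to a single bond, and the triple bond C9-C3 becomes a double bond. The product holds a five-membered ring.

The step drawn here, read from left to right, is a 1,3-dipolar cycloaddition of an azomethine imine to an alkyne.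

What might one expect from these structures? The carbonyl on N2 should damp the reactivity of the dipole. The forecaster reasoned that the methylene kept the ester from doing more than acting inductively on the triple bond, and that the alkyne was unactivated. Such a pair should face a barrier above that of an electron-poor alkyne. The forecaster reasoned that turning the pi bond of the alkyne and the pi system of the dipole into two single bonds would be strongly downhill. Neutralizing the charges should help as well. The forecaster thought that the nitrogen-nitrogen bond and the lost stabilization of the dipole would temper this somewhat.

How high is the barrier? Here the level is ωB97M-V/def2-TZVP//B3LYP-D3(BJ)/def2-SVP in the gas phase, energies are told in electronic energy and a barrier is measured from the separated molecules, save where something else is named. The saddle point of the step has a barrier of 3.0 kcal/mol in electronic energy above the separated molecules at ωB97M-V/def2-TZVP//B3LYP-D3(BJ)/def2-SVP in the gas phase. The blind forecast of 15.0 kcal/mol for the barrier in electronic energy above the separated molecules at ωB97M-V/def2-TZVP//B3LYP-D3(BJ)/def2-SVP in the gas phase proved 12.0 kcal/mol too high.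

What happens to that count when the kind of energy changes? Zero-point energy is the opening correction, and with it the step has a barrier of 4.3 kcal/mol in electronic energy with zero-point energy above the separated molecules at ωB97M-V/def2-TZVP//B3LYP-D3(BJ)/def2-SVP in the gas phase. The enthalpy of activation is the difference in enthalpy between the transition state and the reactants. The next entry is a barrier of 3.7 kcal/mol in enthalpy above the separated molecules at ωB97M-V/def2-TZVP//B3LYP-D3(BJ)/def2-SVP in the gas phase. Free energy then brings a barrier of 18.7 kcal/mol in free energy (harmonic, 1 atm) above the separated molecules at ωB97M-V/def2-TZVP//B3LYP-D3(BJ)/def2-SVP in the gas phase. The treatment of the low modes comes next, with a barrier of 18.7 kcal/mol in free energy (low modes after Grimme, 1 atm) above the separated molecules at ωB97M-V/def2-TZVP//B3LYP-D3(BJ)/def2-SVP in the gas phase. The standard state is the final change, and it brings a barrier of 16.9 kcal/mol in free energy (low modes after Grimme, 1 M) above the separated molecules at ωB97M-V/def2-TZVP//B3LYP-D3(BJ)/def2-SVP in the gas phase. Its harmonic counterpart is a barrier of 16.8 kcal/mol in free energy (harmonic, 1 M) above the separated molecules at ωB97M-V/def2-TZVP//B3LYP-D3(BJ)/def2-SVP in the gas phase.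

From where is the climb counted? The other starting point gives a barrier of 11.8 kcal/mol in electronic energy above the complex of the two partners at ωB97M-V/def2-TZVP//B3LYP-D3(BJ)/def2-SVP in the gas phase. The same zero gives a barrier of 12.8 kcal/mol in free energy (low modes after Grimme, 1 M) above the complex of the two partners at ωB97M-V/def2-TZVP//B3LYP-D3(BJ)/def2-SVP in the gas phase.

Where does the step lead? The path shows a reaction energy of -62.3 kcal/mol in electronic energy between the minima at the two ends of the path at ωB97M-V/def2-TZVP//B3LYP-D3(BJ)/def2-SVP in the gas phase. The geometry method gives a reaction energy of -60.0 kcal/mol in electronic energy between the minima at the two ends of the path at B3LYP-D3(BJ)/def2-SVP in the gas phase. The step has a reaction energy of -71.1 kcal/mol in electronic energy between the separate, relaxed molecules of the two sides at ωB97M-V/def2-TZVP//B3LYP-D3(BJ)/def2-SVP in the gas phase. The blind forecast of -50.0 kcal/mol for the reaction energy in electronic energy between the separate, relaxed molecules of the two sides at ωB97M-V/def2-TZVP//B3LYP-D3(BJ)/def2-SVP in the gas phase proved 21.1 kcal/mol too high.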